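`COC(=O)[N-:4][N+:8](C)=[CH2:5].c1cncc([C:2]#[CH:1])c1>>COC(=O)[N:4]1[N:8](C)[CH2:5][CH:1]=[C:2]1c1cccnc1`

`COC(=O)[N-:4][N+:8](C)=[CH2:5].COC[C:2]#[CH:1]>>COC[C:2]1=[CH:1][CH2:5][N:8](C)[N:4]1C(=O)OC`

The two reactions drawn here belong to one class: read from left to right, each is a 1,3-dipolar cycloaddition of an azomethine imine to an alkyne.

The azomethine imine is the same molecule in the 3-pyridyl member and in the methoxymethyl member. Its reacting chain consists of C5, N8 and N4. C5 is a methylene end, doubly bonded to N8; N8 carries a methyl group and the formal positive charge; N4 carries the formal negative charge and a methyl ester group, attached through the carbonyl carbon. The alkyne is terminal in both members: C1 bears hydrogen, and C2 bears the varied group. The same bond changes take place in both reactions. C5-C1 forms, joining the methylene end to the terminal alkyne carbon, and N4-C2 forms, joining the negatively charged nitrogen to the substituted alkyne carbon. C5-N8 drops to a single bond, and C1-C2, a triple bond in the alkyne, becomes a double bond. The one change between the members is the group on C2, an atom that gains a bond. In the 3-pyridyl member it is a pyridine ring, attached through a ring carbon two bonds from the ring nitrogen. In the methoxymethyl member it is a methylene carbon carrying a methoxy group, with the ether oxygen one atom removed from C2. Each product contains a five-membered ring with two adjacent nitrogen atoms and carries no formal charges. Around this ring run N4, N8, C5, C1 and C2, with a double bond between C1 and C2; N4 keeps the ester group, N8 the methyl group, and C2 the varied group.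

The zero of both barriers is the separated molecules; the geometries come from B3LYP-D3(BJ)/def2-SVP for both levels; the kind of energy and the medium stay the same throughout: electronic energy, in the gas phase; a gap is called only where it is larger than 1.0 kcal/mol. The 3-pyridyl member comes to a barrier of 7.4 kcal/mol at M06-2X/def2-TZVP, the methoxymethyl member to one of 6.0 kcal/mol: the two lie 1.4 kcal/mol apart, and the methoxymethyl member has the lower barrier. At ωB97M-V/def2-TZVP one finds a barrier of 6.1 kcal/mol for the 3-pyridyl member and of 4.7 kcal/mol for the methoxymethyl member: the methoxymethyl member has the lower barrier, by 1.4 kcal/mol. Set against M06-2X/def2-TZVP, ωB97M-V/def2-TZVP moves the 3-pyridyl member's barrier by -1.3 kcal/mol and the methoxymethyl member's by -1.3 kcal/mol: taken as the methoxymethyl member's barrier less the 3-pyridyl member's, the gap is -1.4 kcal/mol before the change and after, the same to the tenth. With 158 pairs of 167 reactions of this class counted, the median size of a barrier's move is 1.0 kcal/mol, that of a gap's move 0.2 kcal/mol; 0.3 kcal/mol or less is the move of eight gaps in ten; among the 119 pairs with a called gap at M06-2X/def2-TZVP the order is the same at ωB97M-V/def2-TZVP for 119, the other way round for none and too close to call for none; this pair is among those counted. Where a further pair of the class comes in, the gap at ωB97M-V/def2-TZVP is usually found within 0.3 kcal/mol of the gap at M06-2X/def2-TZVP; a single barrier is another matter: its median move, 1.0 kcal/mol, is at least twice the gap's, 0.2 kcal/mol; what is counted is what the change of level does to a pair's gap, not the error of either level. This pair's gap moves by 0.0 kcal/mol, within the allowance of 0.3 kcal/mol; the pair's order holds: the methoxymethyl member has the lower barrier at M06-2X/def2-TZVP and at ωB97M-V/def2-TZVP.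

How often such an estimate holds was counted on some computed cases of the class; for further cases it may hold less often.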